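The bonds to be made and broken can be read off the labels in this reaction: `COC(=O)[C:8]1=[C:6](C(C)C)[N:9](C)[C:7](=[O:1])[C:10]1=[O:5]>>COC(=O)[C:8](/[C:6](C(C)C)=[N:9]/C)=[C:10]=[O:5].[C-:7]#[O+:1]`. The step drawn here, read from left to right, is a loss of carbon monoxide from a pyrrole-2,3-dione to an imidoylketene. Two bonds have to break, N9-C7 and C7-C10. The drawn structures show no new link between atoms that were unconnected in the reactant, and every other change is a change of bond order between atoms that stay joined.

The reactant is a five-membered ring of one nitrogen and four carbons, running C8, C6, N9, C7, C10 and back to C8. C7 and C10 are neighbouring carbonyl carbons: C7 bears O1 and C10 bears O5. C8 and C6 share the one carbon-carbon double bond of the ring. Three groups hang on the ring: a methyl ester group on C8, an isopropyl group on C6 and a methyl group on N9. C7 stands between N9 and C10, so the two bonds that break are the two ring bonds of that one carbon. C7 leaves with O1 and nothing else, as carbon monoxide, and C7-O1 rises to a triple bond. The ring is then open, and the remaining four-atom stretch is a chain with two new double bonds. N9-C6 rises to a double bond, which gives the imine unit, with N9 bearing its methyl group and C6 its isopropyl group. C8-C6 drops to a single bond. C10-C8 rises to a double bond, which gives the ketene unit, with C10 bound to C8 and O5 alone, and C8 bearing the ester group and C6.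

Barriers from the reactant at its lowest located minimum, in electronic energy, in the gas phase, on geometries optimised at B3LYP-D3(BJ)/def2-SVP. 46.2 kcal/mol at M06-2X/def2-TZVP, 46.6 kcal/mol at ωB97M-V/def2-TZVP: this step's barrier moves by +0.4 kcal/mol between the two. The 176 steps of its class computed alike show +0.1 kcal/mol in the median for that change, eight of ten between -0.3 kcal/mol and +0.5 kcal/mol: this step lies inside that span. A small median move, +0.1 kcal/mol: what counts on a next step of this class computed alike is the allowance, 0.4 kcal/mol around the barrier at M06-2X/def2-TZVP with the median added: it held in eight of ten or more of these steps. On this step itself 46.2 kcal/mol with the median added gives 46.3 kcal/mol, 0.3 kcal/mol from the 46.6 kcal/mol at ωB97M-V/def2-TZVP: within that allowance; taken as it is, the barrier at M06-2X/def2-TZVP misses that at ωB97M-V/def2-TZVP by 0.4 kcal/mol; this step is one of the 176 steps counted.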